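The bonds to be made and broken can be read from the drawn step, `Fc1cc(F)cc([C:3]#[CH:6])c1.C[BH:8]C>>C[B:8](C)[C:3](c1cc(F)cc(F)c1)=[CH2:6]`: C3-B8 and C6-H8 form, and B8-H8 breaks. On the left, B8 carries two methyl groups and H8. C3 carries the difluorophenyl ring, while C6 is the terminal carbon of the alkyne and has a hydrogen of its own. On the right, boron stands on C3, the carbon that bears the ring, and the former H8 stands on C6, which is now a methylene end. The link C3-C6 is drawn triple on the left and double on the right. The fluorine atoms and the methyl groups keep their places throughout the drawing.

The step drawn here, read from left to right, is a hydroboration of an alkyne by a free monomeric borane, boron and hydrogen adding to one side over four centres.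

The saddle point and the minima on both sides were optimised at B3LYP-D3(BJ)/def2-SVP. Every other level in this discussion is a single point on those geometries. The case concerns this one saddle point, and the discussion ranks none of the levels. Two questions are open. How high is the barrier at each level, and how far does each number lie from the value at the geometry's own level?

Here the level is B3LYP-D3(BJ)/def2-SVP in the gas phase, energies are told in electronic energy and a barrier is measured from the separated molecules, save where something else is named. For the geometry's own level, the calculation places the step at a 2.3 kcal/mol barrier at B3LYP-D3(BJ)/def2-SVP in the gas phase, in electronic energy, above the separated molecules. The first single point yields a 3.9 kcal/mol barrier at M06-2X/def2-TZVP//B3LYP-D3(BJ)/def2-SVP in the gas phase, in electronic energy, above the separated molecules. A further level with the same basis set yields a 3.5 kcal/mol barrier at ωB97M-V/def2-TZVP//B3LYP-D3(BJ)/def2-SVP in the gas phase, in electronic energy, above the separated molecules. The remaining level, which has a basis set of its own, yields a 0.6 kcal/mol barrier at ωB97X-D/def2-SVP//B3LYP-D3(BJ)/def2-SVP in the gas phase, in electronic energy, above the separated molecules, and from the second starting point it yields a 5.9 kcal/mol barrier at ωB97X-D/def2-SVP//B3LYP-D3(BJ)/def2-SVP in the gas phase, in electronic energy, above the complex of the two partners. The depth of the complex is no sharp number here: in a double-zeta basis close partners borrow each other's basis functions, and that lowers both the complex and the transition state by a few kcal/mol against the separated molecules.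

Now the reaction energies, taken in the same order of levels. The geometry's own level gives a reaction energy of -51.7 kcal/mol at B3LYP-D3(BJ)/def2-SVP in the gas phase, in electronic energy, between the separate, relaxed molecules of the two sides. The first single point gives a reaction energy of -47.5 kcal/mol at M06-2X/def2-TZVP//B3LYP-D3(BJ)/def2-SVP in the gas phase, in electronic energy, between the separate, relaxed molecules of the two sides. The next in the sequence gives a reaction energy of -49.5 kcal/mol at ωB97M-V/def2-TZVP//B3LYP-D3(BJ)/def2-SVP in the gas phase, in electronic energy, between the separate, relaxed molecules of the two sides. The remaining level gives a reaction energy of -54.0 kcal/mol at ωB97X-D/def2-SVP//B3LYP-D3(BJ)/def2-SVP in the gas phase, in electronic energy, between the separate, relaxed molecules of the two sides.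

The second question returns to the saddle point, and the levels come in the same order as before. With B3LYP-D3(BJ)/def2-SVP as the reference, M06-2X/def2-TZVP//B3LYP-D3(BJ)/def2-SVP gives a barrier, counted from the separated molecules, that is 1.6 kcal/mol higher, in electronic energy in the gas phase. Next, with B3LYP-D3(BJ)/def2-SVP as the reference, ωB97M-V/def2-TZVP//B3LYP-D3(BJ)/def2-SVP gives a barrier, counted from the separated molecules, that is 1.2 kcal/mol higher, in electronic energy in the gas phase. Finally, with B3LYP-D3(BJ)/def2-SVP as the reference, ωB97X-D/def2-SVP//B3LYP-D3(BJ)/def2-SVP gives a barrier, counted from the separated molecules, that is 1.7 kcal/mol lower, in electronic energy in the gas phase.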